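`C[N+:9]([CH-:6][C:8](C1CCC1)=[CH2:7])=[CH2:5]`

The one bond to make is C5-C7, in `C[N+:9]([CH-:6][C:8](C1CCC1)=[CH2:7])=[CH2:5]>>C[N:9]1[CH:6]=[C:8](C2CCC2)[CH2:7][CH2:5]1`. C5 is the methylene end on N9, and C7 is the methylene end on C8, so these two atoms are the ends of the chain C5, N9, C6, C8, C7. Joining them closes a ring. The drawing shows no bond cut outright, but some bonds along the chain have to change: C6-C8 rises to a double bond, while N9-C5 and C8-C7 each drop to a single bond. The formal plus on N9 and the formal minus on C6 are both gone on the right-hand side. The product `C[N:9]1[CH:6]=[C:8](C2CCC2)[CH2:7][CH2:5]1` is drawn with a five-membered ring holding one nitrogen, and the cyclobutyl group on C8 is drawn the same on both sides.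

The step drawn here, read from left to right, is a 1,5-electrocyclisation of a C-vinyl azomethine ylide.

Which figure do I write in my notebook as the barrier? How high is the climb to the saddle point, and how far does that figure move when the energy method or the surroundings change?

Before any figure, the ground rules: what follows is electronic energy at ωB97M-V/def2-TZVP on geometries from B3LYP-D3(BJ)/def2-SVP in the gas phase wherever nothing else is named, with each barrier counted from the reactant at its lowest located minimum. In the calculation, the ring closure faces a 10.2 kcal/mol barrier in electronic energy above the reactant at its lowest located minimum at ωB97M-V/def2-TZVP//B3LYP-D3(BJ)/def2-SVP in the gas phase.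

What happens to that figure when the energy is worked out in other ways? Keeping the structures of the saddle point and of the minima on both sides as B3LYP-D3(BJ)/def2-SVP gave them, the barrier in electronic energy above the reactant at its lowest located minimum in the gas phase is 10.3 kcal/mol at B3LYP-D3(BJ)/def2-SVP, 9.6 kcal/mol at B3LYP/6-31G(d), 9.3 kcal/mol at B3LYP-D3(BJ)/6-31G(d), 9.7 kcal/mol at M06-2X/6-31G(d) and 10.2 kcal/mol at ωB97M-V/def2-TZVP.

I like such comparisons as plain differences, one swap at a time. For the first swap, in electronic energy in the gas phase, the change from B3LYP-D3(BJ)/def2-SVP to B3LYP/6-31G(d)//B3LYP-D3(BJ)/def2-SVP moves the barrier, counted from the reactant at its lowest located minimum, by 0.7 kcal/mol, which counts as about the same. For the second swap, in electronic energy in the gas phase, the change from B3LYP-D3(BJ)/def2-SVP to B3LYP-D3(BJ)/6-31G(d)//B3LYP-D3(BJ)/def2-SVP moves the barrier, counted from the reactant at its lowest located minimum, by 1.0 kcal/mol, which counts as about the same. With the third swap, in electronic energy in the gas phase, the change from B3LYP-D3(BJ)/def2-SVP to M06-2X/6-31G(d)//B3LYP-D3(BJ)/def2-SVP moves the barrier, counted from the reactant at its lowest located minimum, by 0.6 kcal/mol, which counts as about the same.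

My last question on the barrier is how far it moves when the surroundings change. Going from the gas phase to a conductor-like polarizable continuum model of acetonitrile at B3LYP-D3(BJ)/def2-SVP, in electronic energy, moves the barrier, counted from the reactant at its lowest located minimum, by 0.5 kcal/mol, which counts as about the same, and going from the gas phase to the SMD (solvation model based on density) continuum model of acetonitrile at B3LYP-D3(BJ)/def2-SVP, in electronic energy, moves the barrier, counted from the reactant at its lowest located minimum, by 0.1 kcal/mol, which counts as about the same. A second pair of surroundings comes next. Going from the gas phase to a conductor-like polarizable continuum model of toluene at B3LYP-D3(BJ)/def2-SVP, in electronic energy, moves the barrier, counted from the reactant at its lowest located minimum, by 0.3 kcal/mol, which counts as about the same, and going from the gas phase to the SMD (solvation model based on density) continuum model of toluene at B3LYP-D3(BJ)/def2-SVP, in electronic energy, moves the barrier, counted from the reactant at its lowest located minimum, by 0.3 kcal/mol, which counts as about the same.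

That leaves the place where the step leads, the ring on the right-hand side. The closure ends with a reaction energy of -39.6 kcal/mol in electronic energy between the minima at the two ends of the path at B3LYP-D3(BJ)/def2-SVP in the gas phase. It also ends with a reaction energy of -45.1 kcal/mol in electronic energy between the minima at the two ends of the path at ωB97M-V/def2-TZVP//B3LYP-D3(BJ)/def2-SVP in the gas phase.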